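The pyridine partner is `CCOc1ccc[n:8]c1`. Its ring nitrogen N8 carries no substituent and no formal charge, and the ethoxy group sits on a ring carbon one atom removed from N8. The other partner is `C[C:1]1(C(F)(F)F)[O:3][O:6]1`, a three-membered ring that holds two oxygens and one carbon. Its carbon C1 bears a methyl group and a trifluoromethyl group, and the two ring oxygens O3 and O6 are bonded to each other.

Written as one step, the reaction is `CCOc1ccc[n:8]c1.C[C:1]1(C(F)(F)F)[O:3][O:6]1>>CCOc1ccc[n+:8]([O-:3])c1.C[C:1](C(F)(F)F)=[O:6]`. As drawn, from left to right, this step is an oxidation of a pyridine at nitrogen to its N-oxide by a dioxirane. As drawn, N8-O3 forms, while O3-O6 and O3-C1 break. O3 ends on N8 in `CCOc1ccc[n+]([O-])c1`, and O6 stays on C1 in the ketone `CC(=O)C(F)(F)F`.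

What might one expect from these structures alone? The forecaster reasoned that the lone pair on N8 would attack O3 and that N8-O3 formation and O3-O6 cleavage would advance in concert. It expected a low barrier because of the weak peroxide bond. It also expected an early transition state because the new bonds should make the step strongly exothermic. O3-C1 was expected to break only past the transition state. The forecaster pictured a path in two stages, with nitrogen attack and peroxide rupture in the first and the opening of the ring to the ketone in the second.

For the numbers that come next, the level is B3LYP-D3(BJ)/def2-SVP in the gas phase, the energies are given in electronic energy and a barrier is counted from the complex of the two partners, unless something else is named. Likewise, by bond order is meant the Wiberg bond order in the IAO basis. Where do the three bonds at O3 stand at the start of the climb? Once 3% of the stretch of the path in which the bonds change lies behind, the electronic energy at B3LYP-D3(BJ)/def2-SVP in the gas phase has come to 3.1 kcal/mol above the complex of the two partners; N8-O3 measures 2.26 Å (bond order 0.10), O3-O6 measures 1.57 Å (0.86), O3-C1 measures 1.37 Å (0.95).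

Where does the transition state lie? The transition state is reached at 35% of the stretch of the path in which the bonds change. Look again at the bonds around O3: once 35% of the stretch of the path in which the bonds change lies behind, the electronic energy at B3LYP-D3(BJ)/def2-SVP in the gas phase has come to 7.0 kcal/mol above the complex of the two partners; N8-O3 measures 1.84 Å (bond order 0.46), O3-O6 measures 1.90 Å (0.48), O3-C1 measures 1.43 Å (0.86). The blind forecast that the transition state would be early holds: judged by how far the bond changes have come at the transition state, 32% on average (under 40% early, over 60% late), the transition state is early; the per cent of the stretch says where it lies on the way, which is another measure.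

How high is this transition state? The calculation gives a 17.0 kcal/mol barrier at ωB97M-V/def2-TZVP//B3LYP-D3(BJ)/def2-SVP in the gas phase, in electronic energy, above the complex of the two partners. The path's own figure is a 7.0 kcal/mol barrier at B3LYP-D3(BJ)/def2-SVP in the gas phase, in electronic energy, above the complex of the two partners. The blind forecast of 11.0 kcal/mol for the barrier in electronic energy above the complex of the two partners at B3LYP-D3(BJ)/def2-SVP in the gas phase proved 4.0 kcal/mol too high.

Do O3-O6 and O3-C1 give way together or one after the other? Along the path O3-C1 lags behind O3-O6. O3-O6 is half changed at 34% of the stretch of the path in which the bonds change, and O3-C1 is half changed at 59% of that stretch. On the sequence of N8-O3 and O3-O6: the blind forecast that the two bonds would change together along the path is left without a verdict here. As for the shape of the path, the forecast that the path would run in two stages does not hold: the path has a single stage.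

At 35% of the stretch of the path in which the bonds change, the path is not yet at its end: the energy there lies 44.6 kcal/mol above the minimum at the product end of the path. The step as a whole comes to a -37.6 kcal/mol reaction energy at B3LYP-D3(BJ)/def2-SVP in the gas phase, in electronic energy, between the minima at the two ends of the path.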